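The forecaster thought at once of a cycloaddition in which a four-carbon unit meets a carbonyl group. The drawn structures say as much: `Br[C:2]([CH:5]=[CH2:9])=[CH2:4].CC[CH:1]=[O:6]>>CC[C@@H:1]1[CH2:9][CH:5]=[C:2](Br)[CH2:4][O:6]1`. C9-C1 forms and C4-O6 forms, and the product carries a six-membered ring with one oxygen atom in it, the bromine still on C2 and the ethyl group on C1.

How high would the climb be? The forecaster judged that neither molecule was strongly activated. It reasoned that the alkyl group should make the carbonyl carbon a weaker electrophile, and that the bromine would perturb its carbon chain only weakly. With no acid at hand to polarise the carbonyl group, the forecaster expected a high barrier.

Which lengths would the two new bonds have at the top? The forecaster pictured the attack of C9 on the carbonyl carbon C1 as the leading interaction, so it expected the carbon-carbon bond to be the shorter of the two. The carbon-oxygen bond should stay longer, the forecaster argued, because oxygen would be a poor nucleophile toward C4.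

Where on the path would the top lie? The forecaster reasoned that both new bonds should still be stretched against their final lengths, while it thought that a high barrier should go with much reorganisation. From the two thoughts it concluded that the transition state would be central.

Now the calculation. To fix the names, partner A is `[CH2:9]=[CH:5][C:2](=[CH2:4])Br`, which bears C2, C4, C5 and C9, and partner B is `CC[CH:1]=[O:6]`, which bears C1 and O6. The saddle point found is the exo one, its reacting atoms form a ring of six, and it has a single imaginary frequency of 546i cm-1. The path runs in one stage.

The carbon-carbon contact comes up to begin with. The optimised structure has C9-C1 at 2.09 Å at the transition state, against C9-C1 at 1.53 Å at the product end of the path. For this distance, the blind forecast of 2.05 Å for C9-C1 at the transition state was 0.04 Å too short, which counts as a hit.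

The carbon-oxygen contact is the other question of geometry. Here the saddle point shows C4-O6 at 2.00 Å, and the ring ends with C4-O6 at 1.40 Å at the product end of the path. The blind forecast of 2.25 Å for C4-O6 at the transition state was 0.25 Å too long. The guess that the carbon-carbon bond would be the shorter of the two did not hold.

How far have the bonds come? A word on definitions: charges are IAO charges and bond orders are Wiberg bond orders in the IAO basis, at B3LYP-D3(BJ)/def2-SVP. By that count C9-C1 has made 44% of its change in bond order at the transition state, and C4-O6 has made 38% of its change in bond order. On average the two forming bonds stand at 41% of their change in bond order. Among the bonds that only change their order, the calculation finds C5-C2 with a bond order of 1.39 and C1-O6 with a bond order of 1.45. On the place of the top along the path, the blind forecast that the transition state would be central holds: the saddle point is central.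

What does it cost to reach this geometry? The convention is needed now: the level is ωB97M-V/def2-TZVP//B3LYP-D3(BJ)/def2-SVP in the gas phase and the energies are given in electronic energy, unless something else is named; a barrier is counted from the separated molecules. At the level of the geometry, the 25.9 kcal/mol of electronic energy to distort partner A, the 14.8 kcal/mol of electronic energy to distort partner B and the electronic interaction energy of -16.4 kcal/mol between them add up to the barrier of 24.3 kcal/mol in electronic energy above the separated molecules at B3LYP-D3(BJ)/def2-SVP in the gas phase. The whole change from the two molecules to the ring comes with a reaction energy in electronic energy between the separate, relaxed molecules of the two sides at ωB97M-V/def2-TZVP//B3LYP-D3(BJ)/def2-SVP in the gas phase that comes to -27.9 kcal/mol. The climb itself comes out as a barrier of 29.2 kcal/mol in electronic energy above the separated molecules at ωB97M-V/def2-TZVP//B3LYP-D3(BJ)/def2-SVP in the gas phase. As to that height, the blind forecast of 30.0 kcal/mol for the barrier in electronic energy above the separated molecules at ωB97M-V/def2-TZVP//B3LYP-D3(BJ)/def2-SVP in the gas phase was 0.8 kcal/mol too high, which counts as a hit.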